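`c1ccc([C@H:3]([N:6]2[CH2:4][CH2:2][CH2:7][CH2:1][CH2:5]2)c2c3c(ccc(c3)OC)ccc2O)s1`

Beside the moving part stands C3, bonded to N6 and carrying a hydrogen, a thiophene ring and a naphthalene unit. The naphthalene carbon next to the one bearing C3 holds a hydroxyl group, and a methoxy group sits on the far ring of that unit. `c1ccc([C@H:3]([N:6]2[CH2:4][CH2:2][CH2:7][CH2:1][CH2:5]2)c2c3c(ccc(c3)OC)ccc2O)s1` The atoms C5-C1-C7-C2-C4-N6 form the moving ring, with a bond from N6 back to C5. C4 and C5 are the ring carbons bonded to N6, and C7 lies opposite N6, between C1 and C2. No bond forms or breaks: this is a piperidine ring moving out of its chair. In the chair, C3 on N6 is axial. The energies and coordinates were obtained with OrbMol v2 (a neural network potential). The two minima are a chair and a twist-boat.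

The forecaster began from the plain ring, whose climb to a half-chair-like crest and descent into a twist-boat cost energy as eclipsing replaced staggered bonds. It then judged this start no ordinary chair, for the crowded C3 pressed against the axial hydrogens across the ring and left the starting minimum already strained. Leaving the chair, it reasoned, released part of that strain, as N6 flattened a little and C3 swung away from those hydrogens. The naphthol hydroxyl beside C3 was taken to hold a hydrogen bond to the lone pair of N6, a bond that survived the motion yet cost a little at the crest as the lone pair reoriented. The thiophene and naphthalene rings were expected to rotate a little clear of the ring methylenes, with the methoxy group a spectator. The forecaster therefore looked for a moderately reduced barrier and a twist-boat only slightly above the start.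

The calculation now answers that forecast, beginning with the energies. Counting starts at the starting form, with gas-phase electronic energy, where nothing else is named. The path climbs to a saddle point 9.2 kcal/mol above the start in electronic energy. The barrier belongs to a single initial conformer. On the barrier in electronic energy the forecaster offered 8.5 kcal/mol, which is 0.7 kcal/mol too low. The calculation also gives 9.2 kcal/mol as the free energy of activation at 298 K (Grimme's treatment of low modes).

Attention now turns to the end of the step. The profile holds a return barrier of 3.6 kcal/mol in electronic energy. The step ends 5.6 kcal/mol above its start in electronic energy. In free energy at 298 K, the end minus the start is 5.4 kcal/mol. The guess for end minus start in electronic energy, 3.0 kcal/mol, came out 2.6 kcal/mol too low.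

Geometric readings then follow the ring along the path, first its pucker and then the nitrogen. The ring's puckering amplitude reads 0.56 Å in the transition state, against 0.55 Å in the chair and 0.75 Å in the twist-boat. The total of the bond angles around N6 moves from about 335° through 333° at the saddle point to about 335°.

Some final remarks set the limits of this result. The potential imitates ωB97M-V in def2-TZVPD. A chair with an axial group need not be the lower of the ring's two chairs. The opposite chair lies beyond this step and was not computed.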